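The groups at the reacting atoms can be read from the reaction as drawn: `N#CC[C@@H:1]([CH:5]=[CH2:9])[O:6][C:3]#[N:8]>>N#CC/[CH:1]=[CH:5]/[CH2:9][N:8]=[C:3]=[O:6]`. The step drawn here, read from left to right, is a [3,3]-sigmatropic rearrangement of an allylic cyanate or thiocyanate to an isocyanate or isothiocyanate. The reactant, `[CH2:9]=[CH:5][C@H:1](CC#N)[O:6][C:3]#[N:8]`, is a secondary allylic cyanate. Its carbon C1 carries four different substituents: one hydrogen, a cyanomethyl group, the vinyl unit made up of C5 and C9, and the oxygen O6. C1 is a stereocentre, drawn with one defined configuration. O6 links C1 to the cyanate carbon C3, and C3 is triply bonded to the terminal nitrogen N8. C5 bears one hydrogen and is joined to C1 by a single bond and to C9 by a double bond; C9 is a methylene end with two hydrogens. The cyano group of the cyanomethyl chain and the methylene that links it to C1 carry no labels, and none of their bonds changes.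

The bond O6-C1 breaks, and a new bond N8-C9 forms at the other end of the three-carbon unit. C1-C5 rises to a double bond and C5-C9 drops to a single bond. C3-O6 rises to a double bond, while the triple bond N8-C3 becomes a double bond. At the saddle point the reacting atoms form a ring of six atoms: C1, O6, C3, N8, C9 and C5. The product, `N#CC/[CH:1]=[CH:5]/[CH2:9][N:8]=[C:3]=[O:6]`, is an isocyanate. New in it are the bond that ties the methylene C9 to N8, the unit in which C3 bears double bonds to both N8 and O6, and the double bond C1-C5, drawn trans, on which C1 now bears the cyanomethyl group and one hydrogen.

Barriers from the reactant at its lowest located minimum, in electronic energy, in the gas phase, on geometries optimised at B3LYP-D3(BJ)/def2-SVP. This step's barrier is 15.5 kcal/mol at B3LYP/def2-SVP and 14.0 kcal/mol at B3LYP-D3(BJ)/def2-SVP: it moves by -1.5 kcal/mol. Among the 165 steps of its class computed alike the median move is -1.8 kcal/mol; between -2.7 kcal/mol and -0.8 kcal/mol lie eight of ten: this step lies inside that span. In eight of ten or more of these steps the class's median, added to the barrier at B3LYP/def2-SVP, gave the barrier at B3LYP-D3(BJ)/def2-SVP to within 1.0 kcal/mol: on a next step of the class computed alike allow for that much. On this step itself 15.5 kcal/mol with the median added gives 13.7 kcal/mol, 0.3 kcal/mol from the 14.0 kcal/mol at B3LYP-D3(BJ)/def2-SVP: within that allowance.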